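Cyano groups stand on two of the reacting carbons in the reaction as drawn, `C/[N+:6]([CH2-:5])=[CH:1]/C#N.N#C[C:2](C#N)=[CH2:7]>>C[N:6]1[CH2:5][CH2:7][C:2](C#N)(C#N)[C@H:1]1C#N`. As drawn, from left to right, this step is a 1,3-dipolar cycloaddition of an azomethine ylide to an alkene.

The azomethine ylide is built around N6, which carries a formal positive charge and three substituents: a methyl group, the methylene carbon C5 with its formal negative charge, and C1, joined to N6 by a double bond. C1 bears one hydrogen and one cyano group. The two carbons that flank N6 are the reacting ends of this molecule, and they differ as drawn: C5 bears two hydrogens and the formal negative charge, C1 the cyano group. The methyl group on N6 stands outside the bonds that change. The alkene has two equally distinct ends. C7 is a methylene end with two hydrogens, and C2 bears two cyano groups and no hydrogen.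

Two bonds form in this step. C1-C2 joins the cyano-bearing carbon of the azomethine ylide to the dicyano carbon of the alkene, and C5-C7 joins the two methylene carbons. C2-C7 drops to a single bond. The new ring in the product has five members: N6, C5, C7, C2 and C1. N6 now bears three single bonds and no formal charge. C1 keeps its hydrogen and its cyano group, gains the bond to C2 and is drawn as a stereocentre. C2 is now a quaternary carbon that keeps both of its cyano groups, and C5 and C7 are methylene carbons linked to each other.

Counted from the complex of the two partners: electronic energies, gas phase, geometries from B3LYP-D3(BJ)/def2-SVP throughout. At M06-2X/def2-TZVP the saddle point lies 6.3 kcal/mol below the separated molecules and above the complex to which they first bind, 7.3 kcal/mol below them: the barriers here count from that complex. From M06-2X/def2-TZVP to ωB97M-V/def2-TZVP this step's barrier goes from 1.0 kcal/mol to 1.2 kcal/mol: by +0.2 kcal/mol. Over 308 steps of the class, computed alike, that change has a median of -0.3 kcal/mol; its middle eight tenths run from -0.6 kcal/mol to +0.2 kcal/mol: this step lies at the upper edge of that span. A small median move, -0.3 kcal/mol: what counts on a next step of this class computed alike is the allowance, 0.5 kcal/mol around the barrier at M06-2X/def2-TZVP with the median added: it held in eight of ten or more of these steps. For this step the sum is 0.7 kcal/mol and the barrier at ωB97M-V/def2-TZVP 1.2 kcal/mol: 0.5 kcal/mol apart, within the allowance; with nothing added the two barriers lie 0.2 kcal/mol apart; this step is one of the 308 steps counted.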